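A: The forecaster saw the structures, the bonds that change, the level of theory, the medium and what was asked. It saw no number of the calculation: no energy, no length, no bond order. Its starting point was this reaction: `C[C:7]1=[C:1](C(F)F)[C:8](=[O:3])[C:4](=[O:10])[N:6]1C>>C/[C:7]([C:1](C(F)F)=[C:8]=[O:3])=[N:6]\C.[C-:4]#[O+:10]`. As drawn, from left to right, this step is a loss of carbon monoxide from a pyrrole-2,3-dione to an imidoylketene.

B: Read the left side for me. What makes up the ring?

A: Five atoms: N6, C4, C8, C1 and C7. C4 bears O10 and C8 bears O3, so the two carbonyl carbons are bonded to each other. N6 carries a methyl group, C7 carries another, and C1 carries the difluoromethyl group. The ring's carbon-carbon double bond joins C7 and C1.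

B: And what has to change on the way to the right side?

A: Two bonds break, N6-C4 and C4-C8, and none forms as drawn. C4 leaves with O10 as carbon monoxide, and C4-O10 rises to a triple bond. The remaining four ring atoms open into a chain that keeps all three substituents. C1-C7 drops to a single bond. C8-C1 rises to a double bond, and C8 becomes the ketene carbon. N6-C7 rises to a double bond.

B: How did the forecaster picture the two cleavages?

A: The forecaster reasoned that they would share one transition state and would run unevenly. It argued that C4-C8 joins two carbonyl carbons and should be weak. It expected that bond to stretch first.

B: And the bond on the nitrogen side?

A: The forecaster thought N6-C4 would be an amide bond strengthened by the nitrogen lone pair. It expected that bond to stay short and to be only modestly stretched at the saddle point.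

B: Two bonds lost and none gained. What about the energy?

A: The forecaster judged that the cost would be repaid only by the stability of carbon monoxide and of the conjugated ketene. The adjacent carbonyl groups of the reactant should lower the cost somewhat. It guessed a figure for the barrier and a distance for each breaking bond.

B: And the position of the transition state along the path?

A: The forecaster expected a central transition state, since one bond should be far along while the other should only be beginning to stretch.

B: How high is the climb, then?

A: What follows is electronic energy at B3LYP-D3(BJ)/def2-SVP in the gas phase wherever nothing else is named, with each barrier counted from the reactant at its lowest located minimum. The calculation finds a barrier in electronic energy above the reactant at its lowest located minimum at B3LYP-D3(BJ)/def2-SVP in the gas phase that comes to 49.3 kcal/mol. The blind forecast of 34.0 kcal/mol for the barrier in electronic energy above the reactant at its lowest located minimum at B3LYP-D3(BJ)/def2-SVP in the gas phase was 15.3 kcal/mol too low.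

B: What do the two sides of the step come to?

A: The whole step carries a 44.6 kcal/mol reaction energy in electronic energy between the separate, relaxed molecules of the two sides at B3LYP-D3(BJ)/def2-SVP in the gas phase.

B: Now the geometry, beginning with the bond to nitrogen.

A: The optimised structures have N6-C4 measuring 1.40 Å at the reactant end of the path and N6-C4 measuring 2.16 Å at the transition state. The forecast of 1.60 Å for N6-C4 was 0.56 Å too short.

B: And the bond between the two carbonyl carbons?

A: Along the same path there is C4-C8 measuring 1.57 Å at the reactant end of the path and C4-C8 measuring 2.39 Å at the transition state. The forecast of 2.15 Å for C4-C8 was 0.24 Å too short.

B: What bonding remains in those two links at the saddle point?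

A: Bond orders are Wiberg bond orders in the IAO basis and charges are IAO charges. The saddle point has an N6-C4 bond order of 0.27 at the transition state and a C4-C8 bond order of 0.17.

B: And in the opening chain?

A: The chain carries an N6-C7 bond order of 1.75, a C8-C1 bond order of 1.50 and a C1-C7 bond order of 1.08. The two carbon-oxygen links show a C4-O10 bond order of 2.35 and a C8-O3 bond order of 2.04.

B: Where does the charge sit?

A: The leaving carbon starts with a charge of 0.38 e on C4 at the reactant end of the path and reaches a charge of 0.16 e on C4 at the transition state. The ketene carbon starts with a charge of 0.30 e on C8 at the reactant end of the path and reaches a charge of 0.46 e on C8 at the transition state. The nitrogen starts with a charge of -0.16 e on N6 at the reactant end of the path and reaches a charge of -0.23 e on N6 at the transition state.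

B: How far have the two breaking bonds come at the saddle point?

A: N6-C4 has made 77% of its change in bond order, and C4-C8 has made 80% of its change in bond order. The two cleavages are more evenly advanced than the forecaster expected. On average the two breaking bonds stand at 79% of their change in bond order. The blind forecast that the transition state would be central does not hold: the transition state is late. For steps of this kind the more reliable ωB97M-V/def2-TZVP puts the reaction energy about 11 kcal/mol lower than B3LYP-D3(BJ)/def2-SVP does, which would make it about +34 kcal/mol for this step.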